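The forecaster could see the structures, the bonds that change, the level, the medium and the question asked, but it could see no energy, no length and no bond order from the calculation. All of its reasoning starts from one drawing. Read from left to right, that drawing is `c1ccc(-[c:7]2nc[cH:6][n:8][n:9]2)cc1.CS[C:3]#[CH:2]>>CS[c:3]1[cH:6]cn[c:7](-c2ccccc2)[cH:2]1.[N:8]#[N:9]`. As drawn, from left to right, this step is a Diels-Alder reaction of a triazine or pyridazine with an alkyne in which dinitrogen leaves in the same kinetic step. From the saddle point the path followed at this level leads down to the aromatic ring and N2 and passes the bicyclic adduct's geometry without stopping at a minimum.

The two molecules come first. Here partner A is `c1ccc(-[c:7]2nc[cH:6][n:8][n:9]2)cc1`, which bears C6, C7, N8 and N9, and partner B is `[CH:2]#[C:3]SC`, which bears C2 and C3. The ring of partner A has six atoms, three of them nitrogen, with a phenyl group on C7 and with N8 bonded to N9. Partner B is an alkyne with a hydrogen on C2 and a methylthio group on C3. As drawn, C7-C2 and C6-C3 form, C7-N9 and N8-C6 break, and N8 and N9 leave as dinitrogen.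

The forecaster reasoned that forming the two carbon-carbon bonds would be the event that mattered and that C7-N9 and N8-C6 would break only afterwards. It reasoned that the methylthio group would make C2 the nucleophilic end. To the forecaster, C7 between two ring nitrogens would be the more electrophilic terminus. C6-C3 was therefore expected to lag behind C7-C2 and to stay long at the transition state. N8-C6 was expected to stay close to its reactant length, since that ring bond would not yet be engaged in breaking. The forecaster judged that a linear and stiff alkyne would be a poor partner. It thought the phenyl group would activate the ring only moderately. It reasoned that the barrier would also contain the cost of bringing two molecules together. From these points it guessed a height for the barrier. The whole reaction should be strongly downhill through the loss of dinitrogen, and the transition state should therefore lie early with both forming bonds still long.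

Energies are the natural place to turn to the calculation. The level is ωB97M-V/def2-TZVP//B3LYP-D3(BJ)/def2-SVP in the gas phase and the energies are given in free energy (harmonic, 1 M), unless something else is named; a barrier is counted from the separated molecules. Across the whole step, the calculation places a reaction energy of -97.0 kcal/mol in free energy (harmonic, 1 M) between the separate, relaxed molecules of the two sides at ωB97M-V/def2-TZVP//B3LYP-D3(BJ)/def2-SVP in the gas phase. For the climb to the saddle point, it arrives at a barrier in free energy (harmonic, 1 M) above the separated molecules at ωB97M-V/def2-TZVP//B3LYP-D3(BJ)/def2-SVP in the gas phase that comes to 33.6 kcal/mol. The blind forecast of 27.0 kcal/mol for the barrier in free energy (harmonic, 1 M) above the separated molecules at ωB97M-V/def2-TZVP//B3LYP-D3(BJ)/def2-SVP in the gas phase was 6.6 kcal/mol too low.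

Geometry is the other part of the question, and C6-C3 stands at its centre. The path ends with C6-C3 measuring 1.41 Å at the product end of the path, and the optimised transition state has C6-C3 measuring 2.12 Å at the transition state. The forecast of 2.60 Å for C6-C3 was 0.48 Å too long. Its partner bond can be set beside it: C7-C2 at the transition state, 2.18 Å, is longer than C6-C3, 2.12 Å. The forecast that C6-C3 would lag behind C7-C2 does not hold.

Turning to the ring, the structure at the start has N8-C6 measuring 1.33 Å at the reactant end of the path, and the saddle point has N8-C6 measuring 1.38 Å at the transition state. The forecast of 1.35 Å for N8-C6 was 0.03 Å too short, which counts as a hit. The second ring bond belongs in the same comparison: C7-N9 at the transition state, 1.39 Å, and N8-C6, 1.38 Å, are about the same.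

The motion across the saddle point is a separate item. The structure there has a single imaginary frequency of 500i cm-1. Of the stretching of the four forming and breaking bonds in the imaginary mode, C6-C3 makes up 55%. Of the stretching of the four forming and breaking bonds in the imaginary mode, C7-C2 makes up 42%. Of the stretching of the four forming and breaking bonds in the imaginary mode, N8-C6 makes up 2%. Of the stretching of the four forming and breaking bonds in the imaginary mode, C7-N9 makes up 1%.

Electronic structure comes in at this point. By bond order is meant the Wiberg bond order in the IAO basis, by charge the IAO charge, at B3LYP-D3(BJ)/def2-SVP. For the two carbon-carbon contacts, the bond order of C7-C2 at the transition state, 0.33, and that of C6-C3, 0.38, are about the same. The ring bonds show a C7-N9 bond order of 1.19 at the transition state and an N8-C6 bond order of 1.24. Beside them stand an N9-N8 bond order of 1.64 and a C2-C3 bond order of 2.35.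

The orbitals of the two partners are a further item. The gap from the HOMO of partner A to the LUMO of partner B at B3LYP-D3(BJ)/def2-SVP, 6.3 eV, is larger than the gap from the HOMO of partner B to the LUMO of partner A at B3LYP-D3(BJ)/def2-SVP, 4.0 eV. Between the molecules, partner B has given up 0.03 e of charge at the transition state, and partner A has taken up 0.03 e of charge at the transition state.

There remains the course of the path. The path runs in two stages through a single transition state, with no minimum between them. Along the path C6-C3 and C7-C2 change together. For the ring, along the path C6-C3 changes before C7-N9, and along the path C6-C3 changes before N8-C6.

The progress of each bond closes the account. C6-C3 stands at 28% of its change in bond order at the transition state, and C7-C2 stands at 24% of its change in bond order. N8-C6 stands at 16% of its change in bond order, and C7-N9 stands at 15% of its change in bond order. On average the four forming and breaking bonds stand at 21% of their change in bond order. The blind forecast that the transition state would be early holds: the transition state is early.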